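Look at what you are given before you think about any energy. Here is the azide, `N#CC[N:9]=[N+:2]=[N-:8]`, and here is the alkyne, `c1coc([C:7]#[CH:6])c1`. What sits on the reacting atoms? On the azide, N9 carries a methylene group that bears a cyano group, while N8, at the other end of the chain through N2, carries no group at all. On the alkyne, C7 carries a furan ring, joined through the ring carbon next to the oxygen, and C6 carries a hydrogen. Each molecule thus has one end with a group and one end without, and you can pair those ends in two ways.

What does each pairing make? The first is drawn here: `N#CC[N:9]=[N+:2]=[N-:8].c1coc([C:7]#[CH:6])c1>>N#CC[n:9]1[n:2][n:8][cH:6][c:7]1-c1ccco1`. In it N9-C7 forms and N8-C6 forms, giving `N#CCn1nncc1-c1ccco1`, and this is the substituted carbon at substituted nitrogen path. The second is the substituted carbon at terminal nitrogen path, `N#CC[N:9]=[N+:2]=[N-:8].c1coc([C:7]#[CH:6])c1>>N#CC[n:9]1[n:2][n:8][c:7](-c2ccco2)[cH:6]1`. There N9-C6 forms and N8-C7 forms, giving `N#CCn1cc(-c2ccco2)nn1`. Each product has a triazole ring of five atoms, and the two differ in where the furan ring stands.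

Which pairing would you pick from the drawings alone? Here is what a blind forecaster reasoned. The forecaster reasoned that the cyanomethyl group would make the azide a somewhat better electron acceptor. It reasoned that the furan ring would act as a donor and would place the largest coefficient of the alkyne's filled orbital on C6. The forecaster mistakenly thought that the azide's empty orbital would weight N9 most heavily, though that orbital is in fact larger on the terminal nitrogen, N8, and from this mistake it reasoned that the best orbital match would pair N9 with C6 and N8 with C7. It expected that the furan ring and the cyanomethyl group would get in each other's way on the other path. The forecaster expected that the substituted carbon at terminal nitrogen path would have the lower barrier, and it guessed a number for the gap.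

For the energies, note that energies are given in electronic energy at ωB97M-V/def2-TZVP//B3LYP-D3(BJ)/def2-SVP in the gas phase and a barrier is counted from the separated molecules, unless something else is named. The blind forecast that the substituted carbon at terminal nitrogen path would have the lower barrier does not hold: the barrier in electronic energy above the separated molecules at ωB97M-V/def2-TZVP//B3LYP-D3(BJ)/def2-SVP in the gas phase on the substituted carbon at terminal nitrogen path, 18.7 kcal/mol, is higher than that on the substituted carbon at substituted nitrogen path, 17.1 kcal/mol. On the size of the gap, the blind forecast of 1.2 kcal/mol for the gap by which the substituted carbon at terminal nitrogen path would lie below the other, both barriers taken in electronic energy above the separated molecules at ωB97M-V/def2-TZVP//B3LYP-D3(BJ)/def2-SVP in the gas phase, came out 2.8 kcal/mol too large.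

What do the two transition states look like? On the substituted carbon at substituted nitrogen path, the reacting atoms form a ring of five atoms at the transition state. N8-C6 at the transition state of the substituted carbon at substituted nitrogen path, 2.11 Å, is shorter than N9-C7, 2.26 Å. How far have those bonds come? You need a yardstick for that: by bond order is meant the Wiberg bond order in the IAO basis, at B3LYP-D3(BJ)/def2-SVP. At the transition state of the substituted carbon at substituted nitrogen path, N8-C6 and N9-C7 are about equally far along, and the two forming bonds have made 22% of their change in bond order on average at the transition state of the substituted carbon at substituted nitrogen path. The same saddle point has a synchronicity of 0.91 at the transition state of the substituted carbon at substituted nitrogen path.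

Now the second path. N9-C6 at the transition state of the substituted carbon at terminal nitrogen path, 2.17 Å, is shorter than N8-C7, 2.25 Å. N9-C6 and N8-C7 are about equally far along at the transition state of the substituted carbon at terminal nitrogen path, and the two forming bonds have made 21% of their change in bond order on average at the transition state of the substituted carbon at terminal nitrogen path. This saddle point has a synchronicity of 0.96 at the transition state of the substituted carbon at terminal nitrogen path.

So where do the two paths stand against each other? The substituted carbon at substituted nitrogen path is favoured over the substituted carbon at terminal nitrogen path, of the paths computed. As for the gap, the barrier in electronic energy above the separated molecules at ωB97M-V/def2-TZVP//B3LYP-D3(BJ)/def2-SVP in the gas phase of the substituted carbon at terminal nitrogen path lies 1.6 kcal/mol above that of the substituted carbon at substituted nitrogen path.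

What sets the two transition states apart? Put the progress of the forming bonds side by side: the mean share of their change in bond order that the two forming bonds have made at the transition state of the substituted carbon at substituted nitrogen path, 22%, and that at the transition state of the substituted carbon at terminal nitrogen path, 21%, are about the same. And the position along each path? The transition state is early in both paths. Now look at the products: the reaction energy in electronic energy between the separate, relaxed molecules of the two sides at ωB97M-V/def2-TZVP//B3LYP-D3(BJ)/def2-SVP in the gas phase on the substituted carbon at substituted nitrogen path, -74.7 kcal/mol, and that on the substituted carbon at terminal nitrogen path, -75.3 kcal/mol, are about the same. One comparison remains for you to weigh: the barrier in electronic energy above the separated molecules at B3LYP-D3(BJ)/def2-SVP in the gas phase on the substituted carbon at terminal nitrogen path, 12.9 kcal/mol, is higher than that on the substituted carbon at substituted nitrogen path, 10.6 kcal/mol.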